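A: The forecaster saw the structures, the list of bonds that change, the method and the medium. It saw no number from the calculation. The reaction it was shown is `C[C:3](O/[N:4]=[C:6](/C)N)=[CH2:8]>>C[C@:3]12O[N:4]1[C@@:6](C)(N)[CH2:8]2`.

B: What can be read off the drawing alone?

A: C3 carries a methyl group and the oxygen, and it is double-bonded to the methylene carbon C8. The oxygen links C3 to N4, and N4 is double-bonded to C6, which bears a methyl and an amino group. In the same step, C3-N4 and C6-C8 form, while C3-C8 and C6-N4 each drop to a single bond. The product has a three-membered ring of C3, oxygen and N4, fused along C3-N4 to a four-membered ring of C3, N4, C6 and C8.

B: What did the forecaster make of that?

A: The forecaster reasoned that two double bonds would be traded for two bent, weak single bonds. It expected a strongly uphill step with a late, product-like transition state. It argued that a concerted suprafacial closure would be electronically disfavoured and that building both small rings at once would add to the cost. From this it guessed a figure for the barrier.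

B: And the two forming bonds?

A: The forecaster reasoned that C3 and N4 would start close, joined through the single oxygen. It mistakenly thought the oxygen would make C3 electron-rich, when such an oxygen in fact enriches the far carbon, C8; it also thought that C3 could reach N4 easily. It expected C3-N4 to be the more developed bond at the transition state. The forecaster reasoned that C6 and C8 would start much farther apart. It expected pyramidalization at C6 to lag because the amino and methyl groups would stabilize that carbon. It guessed that C6-C8 would stay long at the transition state.

B: Now the energies. On what basis are they given?

A: Here barriers are counted from the minimum at the reactant end of the path; unless something else is named they are given in electronic energy, in the gas phase, at ωB97M-V/def2-TZVP//B3LYP-D3(BJ)/def2-SVP. For the two ends of the path, the calculation gives an 18.9 kcal/mol reaction energy in electronic energy between the minima at the two ends of the path at ωB97M-V/def2-TZVP//B3LYP-D3(BJ)/def2-SVP in the gas phase. The climb comes out as a 73.2 kcal/mol barrier in electronic energy above the minimum at the reactant end of the path at ωB97M-V/def2-TZVP//B3LYP-D3(BJ)/def2-SVP in the gas phase. The blind forecast of 48.0 kcal/mol for the barrier in electronic energy above the minimum at the reactant end of the path at ωB97M-V/def2-TZVP//B3LYP-D3(BJ)/def2-SVP in the gas phase came out 25.2 kcal/mol too low.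

B: What does the saddle point look like?

A: The path has a single stage, and the saddle point has a single imaginary frequency of 1025i cm-1. The reacting atoms form a ring of four atoms there. Of the stretching of the two forming bonds in the imaginary mode, C6-C8 makes up 56%.

B: Take the bond between the two carbons.

A: The calculation finds a C6-C8 distance of 1.57 Å at the product end of the path and a C6-C8 distance of 2.36 Å at the transition state. The forecast of 2.25 Å for C6-C8 came out 0.11 Å too short, which counts as a hit.

B: The bond to nitrogen?

A: The optimised structure has a C3-N4 distance of 1.46 Å at the product end of the path and a C3-N4 distance of 1.72 Å at the transition state. The forecast of 1.95 Å for C3-N4 came out 0.23 Å too long.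

B: Then the bonds themselves.

A: Here the bond orders are of Wiberg's kind, in the IAO basis and the charges are IAO charges, at B3LYP-D3(BJ)/def2-SVP. The saddle point shows C6-C8 with a bond order of 0.21 at the transition state and C3-N4 with a bond order of 0.47. The two drawn double bonds appear as C3-C8 with a bond order of 1.27 and C6-N4 with a bond order of 1.13.

B: And measured against the product?

A: C6-C8 has covered 21% of the way to its product bond order at the transition state, and C3-N4 has covered 49% of the way to its product bond order. The two forming bonds have made 35% of their change in bond order on average. The blind forecast that the transition state would be late does not hold: the saddle point is early.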